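Good, let's start with what you can read straight off the drawings. On one side stands the diene `Cl/[CH:7]=[CH:9]/[CH:2]=[CH2:3]`: chlorine sits on C7, at one end of the chain, and C3 at the other end is a bare methylene end. On the other side stands an aldehyde, here `c1coc(C[CH:5]=[O:4])c1`: C5 carries the carbonyl oxygen O4 and one hydrogen, and its third neighbour is a methylene carbon bearing a furan ring.

What do these two partners do with each other? The reaction as drawn for the 2-furyl member is `Cl/[CH:7]=[CH:9]/[CH:2]=[CH2:3].c1coc(C[CH:5]=[O:4])c1>>Cl[C@H:7]1[CH:9]=[CH:2][CH2:3][C@H:5](Cc2ccco2)[O:4]1`. Two bonds form, C3-C5 and C7-O4, and a ring of six atoms closes. C5-O4, C3-C2 and C9-C7 each drop to a single bond, and C2-C9 rises to a double bond.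

Where do the four members differ? The diene stays the same in all of them, and so do the reacting atoms. The change sits on the carbon next to C5, one step away from the reacting atoms. In the 2-furyl member that carbon bears the ring of five atoms you have just seen. In the fluoro member, `O=CCF`, it bears a single fluorine atom. The other two members carry a benzene ring there: `O=CCc1cc(F)cc(F)c1` has two fluorines on its ring, and `O=CCc1c(F)c(F)c(F)c(F)c1F` has five. So you have one member with a lone atom on that carbon and three with a ring, two of those rings fluorinated.

What would you predict from the structures alone? The forecaster reasoned that a carbonyl group is a reluctant partner and that pulling electron density from it should speed the reaction. A fluorine on the carbon next to C5 should pull hardest and give the lowest barrier. The forecaster judged that the pentafluorophenyl member would come second. The forecaster mistakenly thought that its pull would have to pass through an extra methylene (the ring, like the lone fluorine, sits directly on the carbon next to C5), and expected that a weak contact with the diene would partly make up for that. The 3,5-difluorophenyl ring should withdraw less than the pentafluorophenyl ring and would come third. The 2-furyl group should pull least of the four and would have the highest barrier.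

Now for the energies. Unless the sentence names something else, read every energy as electronic energy at ωB97M-V/def2-TZVP on geometries from B3LYP-D3(BJ)/def2-SVP in the gas phase and every barrier as measured from the separated molecules. The members are compared by their exo transition states, and the endo ones are left out. How high are the four barriers? The blind forecast that the barriers would rise in the order the fluoro member, the pentafluorophenyl member, the 3,5-difluorophenyl member and the 2-furyl member does not hold: in rising order of the barrier in electronic energy above the separated molecules at ωB97M-V/def2-TZVP//B3LYP-D3(BJ)/def2-SVP in the gas phase: the 3,5-difluorophenyl member, 22.7 kcal/mol, and the 2-furyl member, 22.8 kcal/mol, and the fluoro member, 22.9 kcal/mol, about the same; the pentafluorophenyl member, 24.3 kcal/mol. Across the series the calculation leaves a range of 1.6 kcal/mol between the lowest and the highest value of the barrier in electronic energy above the separated molecules at ωB97M-V/def2-TZVP//B3LYP-D3(BJ)/def2-SVP in the gas phase in the series.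

Which other quantity might move from member to member? Start with the reaction energy. In rising order of the reaction energy in electronic energy between the separate, relaxed molecules of the two sides at ωB97M-V/def2-TZVP//B3LYP-D3(BJ)/def2-SVP in the gas phase: the fluoro member, -34.6 kcal/mol, and the 3,5-difluorophenyl member, -34.2 kcal/mol, and the pentafluorophenyl member, -34.2 kcal/mol, and the 2-furyl member, -34.1 kcal/mol, about the same.

Next, look inside the saddle points, and first a word on vocabulary: by bond order is meant the Wiberg bond order in the IAO basis, at B3LYP-D3(BJ)/def2-SVP. What about the length of the new carbon-carbon bond? The optimised structures have C3-C5 at 2.00 Å at the transition state of the 2-furyl member and C3-C5 at 1.98 Å at the transition state of the fluoro member. The two benzene-ring members come with C3-C5 at 2.00 Å at the transition state of the 3,5-difluorophenyl member and C3-C5 at 2.02 Å at the transition state of the pentafluorophenyl member.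

How evenly do the two new bonds grow? The calculation assigns a synchronicity of 0.74 at the transition state of the 2-furyl member and a synchronicity of 0.71 at the transition state of the fluoro member. Beside these stand a synchronicity of 0.75 at the transition state of the 3,5-difluorophenyl member and a synchronicity of 0.77 at the transition state of the pentafluorophenyl member.

Take the fluoro member on its own. At the transition state of the fluoro member, C7-O4 is less advanced than C3-C5. Here C3-C5 stands at 50% of its change in bond order at the transition state of the fluoro member, and C7-O4 stands at 27% of its change in bond order. The transition state of the fluoro member is early, and the two forming bonds have made 38% of their change in bond order on average at the transition state of the fluoro member.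

And the two members with the unfluorinated furan and the difluorinated ring? The transition state of the 2-furyl member is early, and the transition state of the 3,5-difluorophenyl member is early.

Now turn to the pentafluorophenyl member. At the transition state of the pentafluorophenyl member, C3-C5 is further along than C7-O4, and C7-O4 stands at 31% of its change in bond order at the transition state of the pentafluorophenyl member. The transition state of the pentafluorophenyl member is central, and the two forming bonds have made 40% of their change in bond order on average at the transition state of the pentafluorophenyl member.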